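`[H]/N=[C:3](\OC)[C:1](=[O:2])[NH:6]N`

Bonds to track are N6-C3, C1-C3, N6-C1 and C1-O2, in this reaction: `[H]/N=[C:3](\OC)[C:1](=[O:2])[NH:6]N>>[O+:2]#[C-:1].[H]/N=[C:3](\OC)[NH:6]N`. What changes in this step is this: a carbon-nitrogen bond forms, a carbon-carbon bond breaks, a carbon-nitrogen bond breaks and a carbon-oxygen double bond becomes a triple bond; the class of this step holds steps that start from one molecule, taken from a public data set and computed anew, that share one pattern of such changes with it. The class takes in which changing bonds share an atom and leaves out all else in a structure; in size the members go up to 10 non-hydrogen atoms.

Note to self: read the reactant as an open chain built on two linked carbons, C3 and C1. C3 is the imine carbon. It has a double bond to a nitrogen bearing one hydrogen and a single bond to the oxygen of a methoxy group. C1 is a carbonyl carbon, double-bonded to O2, and its third bond goes to N6. N6 carries one hydrogen and an unlabelled amino nitrogen, so this end of the molecule is a hydrazide. Neither carbon carries a hydrogen as drawn.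

In this step, C1-C3 breaks, N6-C1 breaks, and the new bond N6-C3 forms. That leaves C1 bonded to O2 alone, and C1-O2 rises to a triple bond. One molecule gives two. The first is carbon monoxide, drawn with a formal minus charge on C1 and a formal plus charge on O2. The second has the hydrazine unit attached directly to the imine carbon C3. At the saddle point, three of the four labelled atoms form a ring, and the fourth lies outside it.

Both barriers count from the minimum at the reactant end of the path, at B3LYP-D3(BJ)/def2-SVP in the gas phase, with geometries and harmonic frequencies of that level; in this class one molecule passes through the saddle point. Zero-point energy is what a molecule's vibrations keep at absolute zero; a barrier takes in its change from starting point to saddle point. This step's barrier: 89.9 kcal/mol in electronic energy, 86.3 kcal/mol with zero-point energy; the correction is -3.6 kcal/mol. 61 of this class's steps give a median correction of -3.0 kcal/mol; their middle four fifths span -3.6 kcal/mol to -2.3 kcal/mol; the step told here lies at the lower end of that range. For a further step of the class: its electronic barrier less 3.0 kcal/mol, margin 0.7 kcal/mol: enough in at least four of five counted steps. What the median correction gives here, 86.9 kcal/mol, misses the computed 86.3 kcal/mol by 0.6 kcal/mol: inside the margin.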